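Four bonds change in `[H]/N=[CH:1]\[CH:2]=N\[H].N[NH2:6]>>N=[CH2:2].[H]/N=[CH:1]\[NH:6]N`: H6-C2 and N6-C1 form, N6-H6 and C2-C1 break. A carbon-hydrogen bond forms, a carbon-nitrogen bond forms, a carbon-carbon bond breaks and a hydrogen-nitrogen bond breaks: this step and the other members of its class, steps that start from two molecules, taken from a public data set and computed anew, share this pattern of bonds. For the class it counts which bonds change and which of them share an atom, nothing else in the molecules; no member has more than 10 non-hydrogen atoms.

What do the two molecules look like as drawn? One is an open chain of two carbons, C1 and C2, linked by the single bond C2-C1. Each of these carbons bears one hydrogen and a double bond to a nitrogen, and each of those nitrogens bears one hydrogen. The other is hydrazine, two nitrogens linked by a single bond. N6 is one of them; it bears H6 and one further hydrogen, and its neighbour bears two hydrogens.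

Which atoms do the four changing bonds share? N6-H6 and H6-C2 share H6, H6-C2 and C2-C1 share C2, C2-C1 and N6-C1 share C1, and N6-C1 and N6-H6 share N6. At the saddle point these reacting atoms form a ring of four atoms.

What is new on the product side? There are two molecules. New in one is H6-C2: C2 now bears two hydrogens and its double bond to nitrogen. New in the other is N6-C1: C1 now bears N6 beside its hydrogen and its double bond to nitrogen, and N6 bears one hydrogen and its neighbouring nitrogen.

The two barriers told here count from the separated molecules; in this class two molecules meet at the saddle point; all at B3LYP-D3(BJ)/def2-SVP in the gas phase, the geometries and harmonic frequencies too. To the electronic barrier is added the change in zero-point energy, the energy that a molecule's vibrations keep even at absolute zero. -0.6 kcal/mol: that is the correction of this step, whose barrier is 59.0 kcal/mol in electronic energy and 58.4 kcal/mol with zero-point energy. The class is counted over 88 steps: their median correction is -1.9 kcal/mol, and four in five of them fall between -2.9 kcal/mol and -0.5 kcal/mol; the step told here lies inside that range. With only the electronic barrier of a further step in hand: take off 1.9 kcal/mol, keep 1.4 kcal/mol as margin; at least four of five counted steps lay inside. Here: 57.1 kcal/mol with the median correction, 58.4 kcal/mol by the calculation: 1.3 kcal/mol apart, inside the margin. This step's electronic barrier is better taken from ωB97M-V/def2-TZVP, which on the same geometries gives 66.1 kcal/mol.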